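Which number is "the barrier" of this step, when one saddle point can be quoted in several ways?

Start with the drawing: `C/[C:1](=[CH:7]/[CH:3]=[N:2]/CC#N)[O:6][SiH:8](C)C>>C[C:1](/[CH:7]=[CH:3]\[N:2](CC#N)[SiH:8](C)C)=[O:6]`. On the left, Si8 carries one hydrogen and two methyl groups and is bound to O6. O6 sits on C1, which also bears a methyl group. At the other end of the chain, N2 bears the cyanomethyl group and has no bond to silicon. Reading across to the right, N2-Si8 forms and O6-Si8 breaks. C3-C7 rises to a double bond, C1-O6 rises to a double bond, N2-C3 drops to a single bond, and C7-C1 drops to a single bond.

The step drawn here, read from left to right, is a 1,5-shift of a silyl group from oxygen to nitrogen.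

Three questions are open. How high does the saddle point stand? How does that height vary with the kind of energy? From which minimum is it counted?

To fix the terms: the level is ωB97M-V/def2-TZVP//B3LYP-D3(BJ)/def2-SVP in the gas phase and the energies are given in electronic energy, unless something else is named; a barrier is counted from the reactant at its lowest located minimum. In the bare electronic energy, the calculation gives a barrier of 4.2 kcal/mol in electronic energy above the reactant at its lowest located minimum at ωB97M-V/def2-TZVP//B3LYP-D3(BJ)/def2-SVP in the gas phase.

Now take the kinds of energy one at a time. With zero-point energy included, the saddle point stands at a barrier of 4.7 kcal/mol in electronic energy with zero-point energy above the reactant at its lowest located minimum at ωB97M-V/def2-TZVP//B3LYP-D3(BJ)/def2-SVP in the gas phase. Going from electronic energy to electronic energy with zero-point energy at B3LYP-D3(BJ)/def2-SVP in the gas phase moves the barrier, counted from the reactant at its lowest located minimum, by 0.5 kcal/mol, which counts as about the same. Enthalpy brings a barrier of 3.8 kcal/mol in enthalpy above the reactant at its lowest located minimum at ωB97M-V/def2-TZVP//B3LYP-D3(BJ)/def2-SVP in the gas phase. The harmonic free energy brings a barrier of 6.7 kcal/mol in free energy (harmonic, 1 atm) above the reactant at its lowest located minimum at ωB97M-V/def2-TZVP//B3LYP-D3(BJ)/def2-SVP in the gas phase. Going from electronic energy to free energy (harmonic, 1 atm) at B3LYP-D3(BJ)/def2-SVP in the gas phase raises the barrier, counted from the reactant at its lowest located minimum, by 2.6 kcal/mol.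

Soft vibrations can be handled in another way. In the treatment of low modes after Grimme, each vibration's entropy lies between that of a harmonic oscillator and that of a free rotor, the softer vibrations lying closer to the rotor, while zero-point energy and enthalpy stay harmonic. That treatment brings a barrier of 5.9 kcal/mol in free energy (low modes after Grimme, 1 atm) above the reactant at its lowest located minimum at ωB97M-V/def2-TZVP//B3LYP-D3(BJ)/def2-SVP in the gas phase. Going from electronic energy to free energy (low modes after Grimme, 1 atm) at B3LYP-D3(BJ)/def2-SVP in the gas phase raises the barrier, counted from the reactant at its lowest located minimum, by 1.7 kcal/mol.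

The standard state is the next thing to vary. The harmonic treatment then stands at a barrier of 6.7 kcal/mol in free energy (harmonic, 1 M) above the reactant at its lowest located minimum at ωB97M-V/def2-TZVP//B3LYP-D3(BJ)/def2-SVP in the gas phase. The treatment of low modes then stands at a barrier of 5.9 kcal/mol in free energy (low modes after Grimme, 1 M) above the reactant at its lowest located minimum at ωB97M-V/def2-TZVP//B3LYP-D3(BJ)/def2-SVP in the gas phase.

Up to now every count began at the reactant at its lowest located minimum. The path itself ends in a minimum on the reactant side, and that minimum is a starting point of its own. From there the saddle point stands at a barrier of 4.2 kcal/mol in electronic energy above the minimum at the reactant end of the path at ωB97M-V/def2-TZVP//B3LYP-D3(BJ)/def2-SVP in the gas phase.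

Where does the step lead? The step has a 0.5 kcal/mol reaction energy in electronic energy between the minima at the two ends of the path at ωB97M-V/def2-TZVP//B3LYP-D3(BJ)/def2-SVP in the gas phase. It also has a -0.4 kcal/mol reaction energy in electronic energy between the minima at the two ends of the path at B3LYP-D3(BJ)/def2-SVP in the gas phase.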